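`C=C[C:5]#[N+:8][O-:4].CC(C)/[CH:2]=[CH:9]/[N+](=O)[O-]`

Two bonds have to be made: C5-C2 forms and O4-C9 forms, in the same step, and a ring closes. As drawn, nothing is cut outright: C5-N8 drops from a triple to a double bond, and C2-C9 drops to a single bond. The whole change reads `C=C[C:5]#[N+:8][O-:4].CC(C)/[CH:2]=[CH:9]/[N+](=O)[O-]>>C=C[C:5]1=[N:8][O:4][C@H:9]([N+](=O)[O-])[C@H:2]1C(C)C`.

One molecule is `C=C[C:5]#[N+:8][O-:4]`. Its chain of three heavy atoms runs from C5 through N8 to O4. C5 is triple-bonded to N8, N8 carries a formal positive charge, and O4, at the end of the chain, carries a formal negative charge. C5 also holds a vinyl group, which sits directly on this reacting carbon.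

The other molecule is `CC(C)/[CH:2]=[CH:9]/[N+](=O)[O-]`, an alkene with its double bond between C2 and C9. Each of these two carbons bears one hydrogen and one group: an isopropyl group on C2 and a nitro group on C9, drawn on opposite sides of the double bond. The nitro group is attached through its nitrogen.

The product is `C=C[C:5]1=[N:8][O:4][C@H:9]([N+](=O)[O-])[C@H:2]1C(C)C`, a five-membered ring made up of C5, N8, O4, C9 and C2. C5 is now a ring carbon double-bonded to N8, and it keeps the vinyl group, whose own double bond stands untouched. O4 links N8 to C9. C9 holds the nitro group and a hydrogen, with the ring oxygen as its neighbour. C2 holds the isopropyl group and a hydrogen, and it stands between C5 and C9, next to the carbon with the vinyl group. C9 and C2 are both drawn as stereocentres. The formal charges on N8 and O4 are gone from the drawing, and the nitro group keeps its own.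

37 reactions that we have computed ourselves make up a card of this reaction's class: each, as drawn, a 1,3-dipolar cycloaddition of a nitrile oxide to an alkene, each with a path that joins its two ends; all of them pair a nitrile oxide with an (E)-1,2-disubstituted alkene, and have 13 to 16 non-hydrogen atoms in all. Energies are electronic energies at ωB97M-V/def2-TZVP//B3LYP-D3(BJ)/def2-SVP in the gas phase; a barrier counts from the separated molecules. The card's barriers have a median of 11.5 kcal/mol; eight of ten lie between 8.7 kcal/mol and 14.1 kcal/mol. With each member left out in turn, the median of the others misses its barrier by 1.8 kcal/mol on the mean and comes within two kcal/mol for 65% of them. Made without this reaction, the estimate is 11.5 kcal/mol. The calculation gives a barrier of 13.5 kcal/mol. Among the card's barriers this one lies inside the span that holds eight of ten. The estimate missed by 2.0 kcal/mol, too low; that is about as large as the card's mean error of 1.8 kcal/mol. At the saddle point, C5-C2 measures 2.10 Å to 2.23 Å in eight of ten of the card's reactions, 2.19 Å by the card's estimate and 2.11 Å in the calculation; O4-C9 measures 2.22 Å to 2.42 Å in eight of ten of the card's reactions, 2.31 Å by the card's estimate and 2.33 Å in the calculation. As judged by how far its bonds have changed, the saddle point is early.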